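Let us start with what the board shows: `C/[N+:7]([O-:4])=[CH:1]/c1ccccc1F` and `C[C:2]#[C:8]CC#N`. In the first molecule C1 carries one hydrogen and a phenyl ring with a fluorine ortho to the point of attachment. C1 is double-bonded to N7, and N7 carries a methyl group, a formal positive charge and O4, which has the formal negative charge. So this is a nitrone, with C1 and O4 as its two ends. In the second molecule we have a triple bond between C2 and C8. C2 carries a methyl group. C8 carries a methylene group, and that methylene carries the cyano group.

Either end of the nitrone can reach either end of the triple bond, and that gives us a fork. Path 1 is `C/[N+:7]([O-:4])=[CH:1]/c1ccccc1F.C[C:2]#[C:8]CC#N>>C[N:7]1[O:4][C:8](CC#N)=[C:2](C)[C@@H:1]1c1ccccc1F`. Here C1-C2 forms and O4-C8 forms. Path 2 is `C/[N+:7]([O-:4])=[CH:1]/c1ccccc1F.C[C:2]#[C:8]CC#N>>C[N:7]1[O:4][C:2](C)=[C:8](CC#N)[C@@H:1]1c1ccccc1F`, where C1-C8 forms and O4-C2 forms. Two bonds form on each path, and each product holds a five-membered ring of C1, N7, O4, C2 and C8. C1-N7 drops to a single bond and C2-C8 to a double bond on both paths. The two products differ in which alkyne carbon is bonded to O4: on path 1 it is C8 with the cyanomethyl arm, and on path 2 it is C2 with the methyl group.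

What would one say from these drawings alone? The forecaster reasoned that the methylene would insulate C8 from the cyano group and leave the triple bond only weakly polarised. It thought that C8 would still be slightly the electron-poor end, and that O4 would therefore lean toward it, but this premise is probably mistaken: the electron-poor end is more likely C2. The forecaster judged that the aryl ring with its ortho fluorine would make C1 the demanding end of the dipole. It reasoned that C1 should therefore prefer C2 with its methyl group over C8 with the cyanomethyl arm. The forecaster reasoned that both effects were modest and that they pointed the same way. The forecaster expected that path 1 would have the lower barrier, and it guessed the size of the gap as well.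

Here the level is ωB97M-V/def2-TZVP//B3LYP-D3(BJ)/def2-SVP in the gas phase, energies are told in electronic energy and a barrier is measured from the separated molecules, save where something else is named. Now to the barriers themselves: the blind forecast that path 1 would have the lower barrier does not hold: the barrier in electronic energy above the separated molecules at ωB97M-V/def2-TZVP//B3LYP-D3(BJ)/def2-SVP in the gas phase on path 1, 14.3 kcal/mol, is higher than that on path 2, 13.1 kcal/mol. The blind forecast of 1.2 kcal/mol for the gap by which path 1 would lie below the other, both barriers taken in electronic energy above the separated molecules at ωB97M-V/def2-TZVP//B3LYP-D3(BJ)/def2-SVP in the gas phase, came out 2.4 kcal/mol too large.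

We can now walk up to each saddle point and look at the forming bonds. The reacting atoms form a ring of five atoms in each transition state. The optimised structure on the first branch has C1-C2 at 2.22 Å and O4-C8 at 2.03 Å at the transition state of path 1. On the second branch we find C1-C8 at 2.19 Å and O4-C2 at 2.06 Å at the transition state of path 2.

Setting the two saddle points side by side, path 2 is favoured over path 1, of the paths computed. Put as a gap, the barrier in electronic energy above the separated molecules at ωB97M-V/def2-TZVP//B3LYP-D3(BJ)/def2-SVP in the gas phase of path 1 lies 1.2 kcal/mol above that of path 2.

What can we say about the electrons at these two points? The charges are IAO charges and the bond orders are of Wiberg's kind, in the IAO basis, at B3LYP-D3(BJ)/def2-SVP. In the calculation, the transition state is early in both paths. We begin with the two ends of the nitrone: the two paths are about the same in the charge on C1 and the charge on O4, all at the transition state. Our attention goes to the alkyne carbons next. Path 1 carries a charge of -0.08 e on C2 at the transition state of path 1 and a charge of 0.00 e on C8. Path 2 carries a charge of -0.12 e on C8 at the transition state of path 2 and a charge of 0.04 e on C2.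

And the two products? Here the reaction energy in electronic energy between the separate, relaxed molecules of the two sides at ωB97M-V/def2-TZVP//B3LYP-D3(BJ)/def2-SVP in the gas phase on path 1, -48.2 kcal/mol, is higher than that on path 2, -50.6 kcal/mol.

One more look at the barriers, this time from the method that gave us the geometries: the barrier in electronic energy above the separated molecules at B3LYP-D3(BJ)/def2-SVP in the gas phase on path 2, 8.7 kcal/mol, is lower than that on path 1, 9.8 kcal/mol.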